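How high is the barrier for `C/[C:6](CC#N)=[S+:7]\[O-:5].COC(=O)[CH:3]=[CH2:2]>>COC(=O)[C@H:3]1[C@@:6](C)(CC#N)[S:7][O:5][CH2:2]1`, and how far does that number differ from one level of theory to another?

Two new bonds are needed: C6-C3 forms and O5-C2 forms. In the drawing, C6-S7 drops to a single bond and C3-C2 drops to a single bond. Now look at the partners. In the left molecule, C6 carries a methyl group and a cyanomethyl group and is double-bonded to S7, which bears a positive formal charge. S7 is joined to O5, which bears a negative formal charge. In the right molecule, C3 carries the ester group and C2 is the methylene end. C6 ends up on C3 and O5 on C2, so the product holds a five-membered ring of C3, C6, S7, O5 and C2. As drawn, from left to right, this step is a 1,3-dipolar cycloaddition of a sulfine (a thiocarbonyl oxide) to an alkene.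

At the saddle point the reacting atoms form a ring of five atoms, with an endo shape, and the ester carbonyl group is s-cis to the reacting C3-C2 double bond. That saddle point and the minima on both sides were optimised at B3LYP-D3(BJ)/def2-SVP. Every other level here is a single point on those geometries.

Two questions are open. How high is the barrier at the level of the geometries? And how far does the number shift at each of the other levels?

Unless something else is named, an energy here is an electronic energy at B3LYP-D3(BJ)/def2-SVP in the gas phase, and a barrier is counted from the separated molecules. For this step the calculation gives a barrier in electronic energy above the separated molecules at B3LYP-D3(BJ)/def2-SVP in the gas phase that comes to 8.0 kcal/mol. The step as a whole carries a -40.9 kcal/mol reaction energy in electronic energy between the separate, relaxed molecules of the two sides at B3LYP-D3(BJ)/def2-SVP in the gas phase.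

Now the single points, taken one functional after another, and within one functional one basis set after the other. Next comes a barrier in electronic energy above the separated molecules at B3LYP/def2-SVP//B3LYP-D3(BJ)/def2-SVP in the gas phase that comes to 19.8 kcal/mol. For the whole step this single point has a -30.0 kcal/mol reaction energy in electronic energy between the separate, relaxed molecules of the two sides at B3LYP/def2-SVP//B3LYP-D3(BJ)/def2-SVP in the gas phase. Set against B3LYP-D3(BJ)/def2-SVP, B3LYP/def2-SVP//B3LYP-D3(BJ)/def2-SVP raises the barrier, counted from the separated molecules, by 11.8 kcal/mol, both in electronic energy in the gas phase.

The other basis set brings a barrier in electronic energy above the separated molecules at B3LYP/6-31G(d)//B3LYP-D3(BJ)/def2-SVP in the gas phase that comes to 20.0 kcal/mol. The whole step then carries a -29.0 kcal/mol reaction energy in electronic energy between the separate, relaxed molecules of the two sides at B3LYP/6-31G(d)//B3LYP-D3(BJ)/def2-SVP in the gas phase. Set against B3LYP-D3(BJ)/def2-SVP, B3LYP/6-31G(d)//B3LYP-D3(BJ)/def2-SVP raises the barrier, counted from the separated molecules, by 11.9 kcal/mol, both in electronic energy in the gas phase.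

The remaining functional, with its own basis set, yields a barrier in electronic energy above the separated molecules at M06-2X/6-311+G(d,p)//B3LYP-D3(BJ)/def2-SVP in the gas phase that comes to 12.8 kcal/mol. The whole step comes with a -44.6 kcal/mol reaction energy in electronic energy between the separate, relaxed molecules of the two sides at M06-2X/6-311+G(d,p)//B3LYP-D3(BJ)/def2-SVP in the gas phase. Set against B3LYP-D3(BJ)/def2-SVP, M06-2X/6-311+G(d,p)//B3LYP-D3(BJ)/def2-SVP raises the barrier, counted from the separated molecules, by 4.8 kcal/mol, both in electronic energy in the gas phase. Outside that comparison, ωB97M-V/def2-TZVP, which benchmarks usually find more accurate, gives this step a barrier of 19.2 kcal/mol and a reaction energy of -33.6 kcal/mol on the same geometries.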